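`C=[C:6]1C[CH:2]=[C:5](N)[N:7]1O`

The forecaster reasoned that C6 has to leave N7 and arrive at C2 across the three-atom unit N7-C5-C2. It pictured the migrating carbon as tied to both ends of that unit at once. The forecaster thought that such a shift would have no easy route, and it expected the conjugation of the unit to be twisted apart on the way. It argued further that the amino group on C5 and the hydroxyl group on N7 might help somewhat, but that this help could not bring the barrier down to an easy value. The forecaster judged the methylenecyclopropane ring of the product to be less comfortable than the five-membered ring of the reactant. From this it inferred that the transition state should look like the product. It expected both changing bonds to be stretched to roughly equal lengths there, and the forming bond should be slightly the longer of the pair.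

What can be read off the drawings without any of this? The reactant is `C=[C:6]1C[CH:2]=[C:5](N)[N:7]1O`, a five-membered ring in which N7 carries the hydroxyl group and is joined to both C5 and C6. The product is `C=[C:6]1C[CH:2]1/[C:5](N)=[N:7]/O`. C6-C2 forms and N7-C6 breaks, so a three-membered ring closes and N7 ends up outside any ring. N7-C5 rises to a double bond. C5-C2 drops to a single bond. The reacting atoms C6, C2, C5 and N7 make a ring of four atoms at the saddle point.

How long is the new bond there? The optimised saddle point has a C6-C2 distance of 1.90 Å at the transition state, against a C6-C2 distance of 1.46 Å at the product end of the path. The blind forecast of 2.12 Å for C6-C2 at the transition state was 0.22 Å too long. And the bond that opens? It starts from an N7-C6 distance of 1.41 Å at the reactant end of the path and reaches an N7-C6 distance of 2.01 Å at the transition state. On that length, the forecast of 2.05 Å for N7-C6 was 0.04 Å too long, which counts as a hit.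

Is this point really the crossing between the two rings? It carries a single imaginary frequency of 584i cm-1, and within that mode C6-C2 makes up 67% of the stretching of the two forming and breaking bonds in the imaginary mode. As for the course of the path, the path runs in one stage.

Distances alone do not say how much bonding remains, and a scale is needed: charges are IAO charges and bond orders are Wiberg bond orders in the IAO basis, at B3LYP-D3(BJ)/def2-SVP. On that scale the calculation finds C6-C2 with a bond order of 0.51 at the transition state and N7-C6 with a bond order of 0.41. The two bonds that only change order appear as N7-C5 with a bond order of 1.41 and C5-C2 with a bond order of 1.23. How far along is the change as a whole? On average the two forming and breaking bonds stand at 57% of their change in bond order. Where the saddle point lies is then settled: the blind forecast that the transition state would be late does not hold: the saddle point is central.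

What remains is the height, and a height needs a convention: what follows is electronic energy at ωB97M-V/def2-TZVP on geometries from B3LYP-D3(BJ)/def2-SVP in the gas phase wherever nothing else is named, with each barrier counted from the minimum at the reactant end of the path. The product end lies at a reaction energy of 17.0 kcal/mol in electronic energy between the minima at the two ends of the path at ωB97M-V/def2-TZVP//B3LYP-D3(BJ)/def2-SVP in the gas phase. The climb itself comes out as a barrier of 70.5 kcal/mol in electronic energy above the minimum at the reactant end of the path at ωB97M-V/def2-TZVP//B3LYP-D3(BJ)/def2-SVP in the gas phase. The blind forecast of 45.0 kcal/mol for the barrier in electronic energy above the minimum at the reactant end of the path at ωB97M-V/def2-TZVP//B3LYP-D3(BJ)/def2-SVP in the gas phase was 25.5 kcal/mol too low.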